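The bonds to be made and broken are read from `CC(=O)[C:1]#[N+:4][S-:6].FC(F)(F)/[N:2]=[CH:8]/c1ccccc1>>CC(=O)[C:1]1=[N:4][S:6][N:2](C(F)(F)F)[C@@H:8]1c1ccccc1`: C1-C8 forms, S6-N2 forms, and no bond is drawn as lost outright. C8-N2 drops to a single bond, and C1-N4, drawn as a triple bond on the left, stands as a double bond on the right. N4 and S6 carry formal charges on the left, plus and minus, and neither carries one on the right. C1 bears the acetyl group on both sides, C8 bears the phenyl ring, and N2 bears the trifluoromethyl group. The product holds a five-membered ring of C1, N4, S6, N2 and C8. As drawn, from left to right, this step is a 1,3-dipolar cycloaddition of a nitrile sulfide to an imine. This way round is one of two ways in which these two partners could add; calculation alone does not settle which way such partners take in an experiment.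

The saddle point between these two ends and the minima on both sides were optimised at B3LYP-D3(BJ)/def2-SVP, in the gas phase. Every other level in this account is a single-point calculation on those optimised structures. What does a change of level do to the barrier of this one saddle point? Which way does each change go, and by how much? And what becomes of the reaction energy when the same levels are applied to the two ends of the step? What follows is electronic energy at B3LYP-D3(BJ)/def2-SVP in the gas phase, with each barrier counted from the separated molecules, wherever nothing else is named.

One neighbouring level keeps the basis set and leaves out the bracketed correction in the name. Going from B3LYP-D3(BJ)/def2-SVP to B3LYP/def2-SVP//B3LYP-D3(BJ)/def2-SVP, in electronic energy in the gas phase, raises the barrier, counted from the separated molecules, by 11.2 kcal/mol. The next level keeps the functional of the geometry's own level and changes the basis set. Going from B3LYP-D3(BJ)/def2-SVP to B3LYP-D3(BJ)/def2-TZVP//B3LYP-D3(BJ)/def2-SVP, in electronic energy in the gas phase, raises the barrier, counted from the separated molecules, by 4.1 kcal/mol. The remaining level changes functional and basis set at once. Going from B3LYP-D3(BJ)/def2-SVP to ωB97X-D/6-311+G(d,p)//B3LYP-D3(BJ)/def2-SVP, in electronic energy in the gas phase, raises the barrier, counted from the separated molecules, by 6.3 kcal/mol.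

With the shifts in hand, the barriers themselves come next, starting from the level of the optimisation. With the saddle point and the minima on both sides kept as optimised at B3LYP-D3(BJ)/def2-SVP, the barrier in electronic energy above the separated molecules in the gas phase comes to 4.9 kcal/mol at B3LYP-D3(BJ)/def2-SVP, 16.1 kcal/mol at B3LYP/def2-SVP, 9.0 kcal/mol at B3LYP-D3(BJ)/def2-TZVP and 11.2 kcal/mol at ωB97X-D/6-311+G(d,p).

Now the two ends of the step, the separate reactants and the ring product, in the same order of levels. The calculation assigns the step a -28.9 kcal/mol reaction energy at B3LYP-D3(BJ)/def2-SVP in the gas phase, in electronic energy, between the separate, relaxed molecules of the two sides. Next in the sequence stands a -17.4 kcal/mol reaction energy at B3LYP/def2-SVP//B3LYP-D3(BJ)/def2-SVP in the gas phase, in electronic energy, between the separate, relaxed molecules of the two sides. The change of basis set brings a -25.5 kcal/mol reaction energy at B3LYP-D3(BJ)/def2-TZVP//B3LYP-D3(BJ)/def2-SVP in the gas phase, in electronic energy, between the separate, relaxed molecules of the two sides. The sequence closes with a -32.5 kcal/mol reaction energy at ωB97X-D/6-311+G(d,p)//B3LYP-D3(BJ)/def2-SVP in the gas phase, in electronic energy, between the separate, relaxed molecules of the two sides.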